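On the left of `C[C@H:6](c1ncco1)[OH:7].C1CC[C:1](=[O:9])C1>>C[C:6](c1ncco1)=[O:7].C1CC[CH:1]([OH:9])C1`, a methyl group and an oxazole ring sit on the carbinol carbon C6, and two ring methylene groups flank the carbonyl carbon C1. As drawn, from left to right, this step is an uncatalysed transfer of two hydrogens from an alcohol to a carbonyl group.

The alcohol `C[C@@H:6]([OH:7])c1ncco1` is secondary: C6 bears the methyl group, the oxazole ring, the hydroxyl oxygen O7 and the hydrogen H6, and O7 bears the hydrogen H7. C6 is a stereocentre as drawn. The oxazole ring is joined to C6 through the ring carbon that lies between the ring nitrogen and the ring oxygen, and that carbon therefore bears two heteroatoms. The partner `[O:9]=[C:1]1CCCC1` is cyclopentanone, a five-membered carbon ring in which C1 carries the double-bonded oxygen O9 and the other four ring atoms are methylene groups. Neither molecule carries a formal charge, and the equation lists the changes without giving any sequence among them.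

Four bonds to hydrogen are involved: H6-C6 breaks and O7-H7 breaks, while H6-C1 forms and H7-O9 forms. C6-O7 rises to a double bond, and C1-O9 drops to a single bond. On the right stand the ketone `C[C:6](=[O:7])c1ncco1`, with C6 now a carbonyl carbon and a stereocentre no longer, and cyclopentanol `[OH:9][CH:1]1CCCC1`, with C1 now carrying the former H6 and a hydroxyl group.

Barriers from the separated molecules, in electronic energy, in the gas phase, on geometries optimised at B3LYP-D3(BJ)/def2-SVP. At B3LYP-D3(BJ)/def2-SVP this step's barrier is 21.6 kcal/mol, at ωB97M-V/def2-TZVP 31.6 kcal/mol: a move by +10.0 kcal/mol. Of its class 38 steps are computed alike: for them that move has a median of +9.0 kcal/mol, and eight of ten lie between +8.6 kcal/mol and +10.0 kcal/mol: this step lies at the upper edge of that span. Add the class's median to a barrier at B3LYP-D3(BJ)/def2-SVP: in eight of ten or more of these steps the sum lay within 1.0 kcal/mol of the barrier at ωB97M-V/def2-TZVP; on a next step of the class allow for as much. This step's own sum, 30.6 kcal/mol, misses its barrier at ωB97M-V/def2-TZVP by 1.0 kcal/mol: within the allowance.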